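`C/[N:5]=[C:6](\[O:2]C)[C:1](C)=[C:8]=[O:9]`

One bond forms and one breaks: O2-C8 is the new bond, and O2-C6 is lost. In the reactant `C/[N:5]=[C:6](\[O:2]C)[C:1](C)=[C:8]=[O:9]`, O2 carries a methyl group and is bonded to C6. C6 also has a double bond to N5 and a single bond to C1. C1 carries a methyl group and has a double bond to C8, and C8 ends the chain with its double bond to O9. In the product `C[N:5]=[C:6]=[C:1](C)[C:8]([O:2]C)=[O:9]`, O2 stands on C8 and keeps its methyl group, while C6 stands between N5 and C1 with a double bond to each. The oxygen O2 thus passes from one end of the three-carbon chain C6, C1, C8 to the other. C6-C1 rises to a double bond and C1-C8 drops to a single bond. N5-C6 and C8-O9 are drawn double on both sides.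

The step drawn here, read from left to right, is a 1,3-shift that turns an imidoylketene into an oxoketenimine.

The saddle point and the minima on both sides were optimised at B3LYP-D3(BJ)/def2-SVP in the gas phase, and every other level here is a single point on those geometries. How high is the barrier at the geometry's own level? What does each other level do to that number? What reaction energy does each level give? For the rest of this account, energies are given in electronic energy at B3LYP-D3(BJ)/def2-SVP in the gas phase, unless something else is named, and a barrier is counted from the reactant at its lowest located minimum.

The shifts come first. The opening single point keeps the basis set: going from B3LYP-D3(BJ)/def2-SVP to B3LYP/def2-SVP//B3LYP-D3(BJ)/def2-SVP, in electronic energy in the gas phase, moves the barrier, counted from the reactant at its lowest located minimum, by 0.3 kcal/mol, which counts as about the same. With a new functional and a new basis set, going from B3LYP-D3(BJ)/def2-SVP to M06-2X/6-311+G(d,p)//B3LYP-D3(BJ)/def2-SVP, in electronic energy in the gas phase, raises the barrier, counted from the reactant at its lowest located minimum, by 5.2 kcal/mol. A further change of both brings the next case: going from B3LYP-D3(BJ)/def2-SVP to PBE0-D3(BJ)/def2-TZVP//B3LYP-D3(BJ)/def2-SVP, in electronic energy in the gas phase, moves the barrier, counted from the reactant at its lowest located minimum, by 0.4 kcal/mol, which counts as about the same. The closing two single points share a functional and differ in basis set. For the one, going from B3LYP-D3(BJ)/def2-SVP to ωB97X-D/6-311+G(d,p)//B3LYP-D3(BJ)/def2-SVP, in electronic energy in the gas phase, raises the barrier, counted from the reactant at its lowest located minimum, by 2.8 kcal/mol. For the other, going from B3LYP-D3(BJ)/def2-SVP to ωB97X-D/def2-TZVP//B3LYP-D3(BJ)/def2-SVP, in electronic energy in the gas phase, raises the barrier, counted from the reactant at its lowest located minimum, by 2.7 kcal/mol.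

Now the barriers themselves, with the geometry's own level at the head. Keeping the structures of the saddle point and of the minima on both sides as B3LYP-D3(BJ)/def2-SVP gave them, the barrier in electronic energy above the reactant at its lowest located minimum in the gas phase is 19.4 kcal/mol at B3LYP-D3(BJ)/def2-SVP, 19.2 kcal/mol at B3LYP/def2-SVP, 24.6 kcal/mol at M06-2X/6-311+G(d,p), 19.0 kcal/mol at PBE0-D3(BJ)/def2-TZVP, 22.2 kcal/mol at ωB97X-D/6-311+G(d,p) and 22.1 kcal/mol at ωB97X-D/def2-TZVP.

The reaction energies take the same sequence of levels. The geometry's own level assigns the step a -12.6 kcal/mol reaction energy in electronic energy between the separate, relaxed molecules of the two sides at B3LYP-D3(BJ)/def2-SVP in the gas phase. The single point that keeps the basis set yields a -14.1 kcal/mol reaction energy in electronic energy between the separate, relaxed molecules of the two sides at B3LYP/def2-SVP//B3LYP-D3(BJ)/def2-SVP in the gas phase. Next come a -11.9 kcal/mol reaction energy in electronic energy between the separate, relaxed molecules of the two sides at M06-2X/6-311+G(d,p)//B3LYP-D3(BJ)/def2-SVP in the gas phase and a -12.5 kcal/mol reaction energy in electronic energy between the separate, relaxed molecules of the two sides at PBE0-D3(BJ)/def2-TZVP//B3LYP-D3(BJ)/def2-SVP in the gas phase. The closing pair of single points gives a -12.0 kcal/mol reaction energy in electronic energy between the separate, relaxed molecules of the two sides at ωB97X-D/6-311+G(d,p)//B3LYP-D3(BJ)/def2-SVP in the gas phase and a -11.9 kcal/mol reaction energy in electronic energy between the separate, relaxed molecules of the two sides at ωB97X-D/def2-TZVP//B3LYP-D3(BJ)/def2-SVP in the gas phase.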